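Let us put both partners on the board and read them as drawn. The one partner is `CC(=O)[N-:1][N+:9](C)=[CH2:2]`. Its N1 carries a formal negative charge and an acetyl group; next to it stands N9, with a formal positive charge and a methyl group, and N9 is joined by a double bond to the methylene end C2. The other partner is `COC(=O)O[CH:4]=[CH2:8]`. Here C4 and C8 share a double bond; C8 is an unsubstituted methylene end, and C4 bears the oxygen of a methyl carbonate group.

The product is `COC(=O)O[C@H:4]1[N:1](C(C)=O)[N:9](C)[CH2:2][CH2:8]1`, a five-membered ring made of two nitrogens and three carbons. We go round it and compare with the reactants. C2-C8 forms, joining the two methylene ends. N1-C4 forms, and it puts the acetylated nitrogen beside the carbon that holds the carbonate oxygen. C2-N9 drops to a single bond. C8-C4 drops to a single bond. The formal charges on N1 and N9 are gone in the ring as drawn, and C4 has become a stereocentre. The calculation has the endo transition state.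

What do we want to know? Where do the atoms of the two new bonds stand at the start of the stretch in which the bonds change, and what is the energy there? Where on that stretch does the transition state lie, and how high is it? Does the path run through in one go, or does it pause somewhere? And where on the stretch does each new bond reach the middle of its change?

Two conventions, and then we walk. For the energies, the level is B3LYP-D3(BJ)/def2-SVP in the gas phase and the energies are given in electronic energy, unless something else is named; a barrier is counted from the complex of the two partners. For the bonds, by bond order is meant the Wiberg bond order in the IAO basis.

We start at the reactant end, with our eyes on the two pairs of atoms that are to be joined. 2% into the stretch of the path in which the bonds change, the electronic energy at B3LYP-D3(BJ)/def2-SVP in the gas phase stands at 5.9 kcal/mol above the complex of the two partners; C2-C8 is 2.81 Å long (bond order 0.06), N1-C4 is 2.63 Å long (0.06).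

Next we ask about the top of the path. In the calculation, the transition state lies at 41% of the stretch of the path in which the bonds change, and judged by how far the bond changes have come, the transition state is early. The height we find there is a barrier in electronic energy above the complex of the two partners at B3LYP-D3(BJ)/def2-SVP in the gas phase that comes to 12.4 kcal/mol. Beside it we write the single-point value on the same geometry, a barrier in electronic energy above the complex of the two partners at ωB97M-V/def2-TZVP//B3LYP-D3(BJ)/def2-SVP in the gas phase that comes to 16.1 kcal/mol.

As for a pause on the way, the path runs in one stage.

Now each new bond by itself. For the carbon-carbon bond, C2-C8 reaches half of its change at 48% of the stretch of the path in which the bonds change. For the nitrogen-carbon bond, N1-C4 reaches half of its change at 62% of that stretch.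

That leaves one more stop, a little way beyond the top, and again we look at the two distances, the two bond orders and the energy. 49% into the stretch of the path in which the bonds change, the electronic energy at B3LYP-D3(BJ)/def2-SVP in the gas phase stands at 11.7 kcal/mol above the complex of the two partners; C2-C8 is 2.07 Å long (bond order 0.52), N1-C4 is 2.22 Å long (0.35).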